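What do the molecules on each side of this step look like, and which bonds change between them?

Start with the groups in the drawing, `CC(C)(C)[N:7]=[N+:1]=[N-:4].C[C:2]1=[CH:8]C1>>CC(C)(C)[N:7]1[N:1]=[N:4][C@:2]2(C)C[C@H:8]12`: a tert-butyl group sits on N7, one end of the azide, a methyl group sits on C2 of the alkene, and C8 carries one hydrogen.

The step drawn here, read from left to right, is a 1,3-dipolar cycloaddition of an azide to an alkene.

Two molecules stand on the left. One is tert-butyl azide, a chain of three nitrogens, N7, N1 and N4, with a formal plus charge on the central N1 and a formal minus charge on the terminal N4. The other is methylcyclopropene, a three-membered carbon ring made of C2, C8 and a methylene carbon, with its double bond between C2 and C8. One molecule stands on the right, a fused bicycle: a five-membered ring of N7, N1, N4, C2 and C8 shares the C2-C8 edge with the three-membered ring. Two bonds are new on this side, N7-C8 and N4-C2. None is gone: N7-N1 drops to a single bond, and C8-C2 drops to a single bond. The product carries no formal charges. In it, N7 holds the tert-butyl group, N1 and C8, while C2 holds the methyl group, N4, C8 and the methylene carbon.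

By reaction energy is meant the difference between the separate, relaxed molecules of the two sides; one set of geometries, optimised at B3LYP-D3(BJ)/def2-SVP, serves both levels; the energies are electronic, in the gas phase.

From B3LYP-D3(BJ)/def2-SVP to ωB97M-V/def2-TZVP this step's reaction energy goes from -50.6 kcal/mol to -53.7 kcal/mol; the shift is -3.1 kcal/mol.

Over 636 counted steps of this class, the same change of level shifts the reaction energy by -2.8 kcal/mol in the median, by -3.9 kcal/mol to -1.6 kcal/mol in eight of ten; this step, one of those counted, lies inside that span.

With a further step of this class in hand, take 2.8 kcal/mol off its reaction energy at B3LYP-D3(BJ)/def2-SVP to estimate the one at ωB97M-V/def2-TZVP; the margin is 1.2 kcal/mol, that span's farthest reach from its median; that margin is on the change of level alone.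

Worked on this step, -50.6 kcal/mol less 2.8 kcal/mol makes -53.4 kcal/mol; at ωB97M-V/def2-TZVP the calculation gives -53.7 kcal/mol, a gap of 0.3 kcal/mol, inside the margin.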